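`C[c:9]1[n:5][n:3][n:1](C2CCCC2)[n:2]1`

A methyl group sits on C9, the one carbon of the ring, and a cyclopentyl group sits on N1. The five-membered ring runs C9, N5, N3, N1, N2 and back to C9. The reaction as drawn is `C[c:9]1[n:5][n:3][n:1](C2CCCC2)[n:2]1>>C[C:9]#[N+:2][N-:1]C1CCCC1.[N:5]#[N:3]`.

The step drawn here, read from left to right, is a loss of dinitrogen from a 2,5-disubstituted tetrazole to a nitrile imine.

Which bonds change? Two ring bonds break, C9-N5 and N1-N3. In the drawn products, N3-N5 is a triple bond and so is C9-N2. N2 carries a formal positive charge and N1 a formal negative one.

What should the two groups contribute? The forecaster reasoned that the methyl group should give the developing nitrile carbon only mild support. It reasoned that the cyclopentyl group should offer the negative terminal nitrogen hardly any conjugation. The forecaster judged that neither group would pull the saddle point down by delocalization. The forecaster thought that the ring would give up its stabilization and that two ring bonds would break before the new triple bond was established. The forecaster concluded that these costs should set the height of the barrier.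

What should the end of the path cost? The forecaster reasoned that one very stable diatomic and one reactive dipole should lie above the ring in electronic energy. It argued that these alkyl groups would not stabilize the dipole strongly.

How high is the saddle point? For everything that comes next, the level is ωB97M-V/def2-TZVP//B3LYP-D3(BJ)/def2-SVP in the gas phase and the energies are given in electronic energy, unless something else is named; a barrier is counted from the minimum at the reactant end of the path. The calculation finds a 51.4 kcal/mol barrier in electronic energy above the minimum at the reactant end of the path at ωB97M-V/def2-TZVP//B3LYP-D3(BJ)/def2-SVP in the gas phase. On that height, the blind forecast of 42.0 kcal/mol for the barrier in electronic energy above the minimum at the reactant end of the path at ωB97M-V/def2-TZVP//B3LYP-D3(BJ)/def2-SVP in the gas phase came out 9.4 kcal/mol too low.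

What happens to this number as the kind of energy changes? Adding the zero-point energy leaves a 47.6 kcal/mol barrier in electronic energy with zero-point energy above the minimum at the reactant end of the path at ωB97M-V/def2-TZVP//B3LYP-D3(BJ)/def2-SVP in the gas phase. Enthalpy comes next, with a 48.3 kcal/mol barrier in enthalpy above the minimum at the reactant end of the path at ωB97M-V/def2-TZVP//B3LYP-D3(BJ)/def2-SVP in the gas phase.

The next kind measures the climb from the reactant to the saddle point at a given temperature and standard state, and it is the quantity that enters the rate in transition state theory. Here the step has a 46.9 kcal/mol barrier in free energy (harmonic, 1 atm) above the minimum at the reactant end of the path at ωB97M-V/def2-TZVP//B3LYP-D3(BJ)/def2-SVP in the gas phase. The treatment of the low modes yields a 47.0 kcal/mol barrier in free energy (low modes after Grimme, 1 atm) above the minimum at the reactant end of the path at ωB97M-V/def2-TZVP//B3LYP-D3(BJ)/def2-SVP in the gas phase. A change of standard state leaves a 46.9 kcal/mol barrier in free energy (harmonic, 1 M) above the minimum at the reactant end of the path at ωB97M-V/def2-TZVP//B3LYP-D3(BJ)/def2-SVP in the gas phase and a 47.0 kcal/mol barrier in free energy (low modes after Grimme, 1 M) above the minimum at the reactant end of the path at ωB97M-V/def2-TZVP//B3LYP-D3(BJ)/def2-SVP in the gas phase.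

Where does the step lead? The geometry calculation has a reaction energy of 24.5 kcal/mol in electronic energy between the minima at the two ends of the path at B3LYP-D3(BJ)/def2-SVP in the gas phase. The step comes to a reaction energy of 26.3 kcal/mol in electronic energy between the minima at the two ends of the path at ωB97M-V/def2-TZVP//B3LYP-D3(BJ)/def2-SVP in the gas phase. The blind forecast of 21.0 kcal/mol for the reaction energy in electronic energy between the minima at the two ends of the path at ωB97M-V/def2-TZVP//B3LYP-D3(BJ)/def2-SVP in the gas phase came out 5.3 kcal/mol too low.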